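I start with the drawn structures. The diene `[CH2:4]=[CH:5]/[CH:8]=[CH:2]/Cl` has a chlorine on C2. C4 is a bare methylene end. The alkene `[CH2:1]=[C:7](CO)C(=O)OC` carries an ester group and a hydroxymethyl group on C7. C1 is its methylene end. Two bonds form, C4-C1 and C2-C7. That closes a ring. C4-C5, C8-C2 and C1-C7 each drop to a single bond. C5-C8 rises to a double bond. The product is `COC(=O)[C@@]1(CO)CCC=C[C@@H]1Cl`, and its chlorine-bearing carbon stands next to the quaternary carbon.

How high would one place the climb from the structures alone? The forecaster reasoned that the chlorine on the diene end should take away some reactivity. It thought that making a bond to a carbon with four carbon neighbours would cost extra. The forecaster expected the barrier to lie above that of a plain acrylate. For the reaction energy, the forecaster argued that trading two pi bonds for two sigma bonds in a new ring should release a lot of energy. It thought that the packed neighbourhood of C7 and C2 would take a part of that release back.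

Now I need a convention. From here on, the level is ωB97M-V/def2-TZVP//B3LYP-D3(BJ)/def2-SVP in the gas phase and the energies are given in electronic energy, unless something else is named; a barrier is counted from the separated molecules. The calculation finds a 16.8 kcal/mol barrier in electronic energy above the separated molecules at ωB97M-V/def2-TZVP//B3LYP-D3(BJ)/def2-SVP in the gas phase. On the height of the climb, the blind forecast of 21.0 kcal/mol for the barrier in electronic energy above the separated molecules at ωB97M-V/def2-TZVP//B3LYP-D3(BJ)/def2-SVP in the gas phase was 4.2 kcal/mol too high. For the product side I get a reaction energy in electronic energy between the separate, relaxed molecules of the two sides at ωB97M-V/def2-TZVP//B3LYP-D3(BJ)/def2-SVP in the gas phase that comes to -47.6 kcal/mol. The blind forecast of -36.0 kcal/mol for the reaction energy in electronic energy between the separate, relaxed molecules of the two sides at ωB97M-V/def2-TZVP//B3LYP-D3(BJ)/def2-SVP in the gas phase was 11.6 kcal/mol too high.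

Next I change the kind of energy. Zero-point energy is the vibrational energy that a molecule keeps even in its lowest state. With it I have an 18.6 kcal/mol barrier in electronic energy with zero-point energy above the separated molecules at ωB97M-V/def2-TZVP//B3LYP-D3(BJ)/def2-SVP in the gas phase. The thermal terms give a 17.9 kcal/mol barrier in enthalpy above the separated molecules at ωB97M-V/def2-TZVP//B3LYP-D3(BJ)/def2-SVP in the gas phase. Then comes a 32.2 kcal/mol barrier in free energy (harmonic, 1 atm) above the separated molecules at ωB97M-V/def2-TZVP//B3LYP-D3(BJ)/def2-SVP in the gas phase. For that step, going from electronic energy to free energy (harmonic, 1 atm) at B3LYP-D3(BJ)/def2-SVP in the gas phase raises the barrier, counted from the separated molecules, by 15.4 kcal/mol. Treating the low modes differently yields a 32.8 kcal/mol barrier in free energy (low modes after Grimme, 1 atm) above the separated molecules at ωB97M-V/def2-TZVP//B3LYP-D3(BJ)/def2-SVP in the gas phase. With the other standard state it is a 30.9 kcal/mol barrier in free energy (low modes after Grimme, 1 M) above the separated molecules at ωB97M-V/def2-TZVP//B3LYP-D3(BJ)/def2-SVP in the gas phase.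

I keep the geometries and change the level. Side by side, the barrier in electronic energy above the separated molecules in the gas phase, always with the saddle point and the minima on both sides as optimised at B3LYP-D3(BJ)/def2-SVP, comes to 9.2 kcal/mol at B3LYP-D3(BJ)/def2-SVP, 9.9 kcal/mol at B3LYP-D3(BJ)/6-31G(d), 13.2 kcal/mol at M06-2X/6-311+G(d,p), 12.9 kcal/mol at M06-2X/6-31G(d) and 16.8 kcal/mol at ωB97M-V/def2-TZVP. Against the geometry's own level, going from B3LYP-D3(BJ)/def2-SVP to M06-2X/6-311+G(d,p)//B3LYP-D3(BJ)/def2-SVP, in electronic energy in the gas phase, raises the barrier, counted from the separated molecules, by 4.1 kcal/mol. The medium comes at the end. In the first solvent model, going from the gas phase to the SMD (solvation model based on density) continuum model of acetonitrile at B3LYP-D3(BJ)/def2-SVP, in electronic energy, moves the barrier, counted from the separated molecules, by 0.2 kcal/mol, which counts as about the same. For the second, going from the gas phase to the SMD (solvation model based on density) continuum model of toluene at B3LYP-D3(BJ)/def2-SVP, in electronic energy, moves the barrier, counted from the separated molecules, by 0.4 kcal/mol, which counts as about the same.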